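Let us put the starting material on the board, `C[C:7]([O:5][C@H:3](CO)[CH:6]=[CH2:9])=[CH2:8]`, and beside it the product, `C[C:7](=[O:5])[CH2:8][CH2:9]/[CH:6]=[CH:3]/CO`, and simply read what sits where. O5 is an ether oxygen between two carbons. On one side it is bonded to C7, which carries a methyl group and is double-bonded to the methylene end C8. On the other side it is bonded to C3, a stereocentre that carries a hydroxymethyl group and the vinyl group made of C6 and the methylene end C9. In the product C7 has become a ketone carbon, still with its methyl group, and the hydroxymethyl group now sits on an alkene carbon.

Now we walk round the six labelled atoms: O5, C7, C8, C9, C6, C3, and back to O5. The bond C8-C9 forms. The bond O5-C3 breaks. C7-O5 rises to a double bond and C3-C6 rises to a double bond. C8-C7 drops to a single bond and C6-C9 drops to a single bond. In the calculation the reacting atoms form a ring of six atoms at the transition state, and its shape is a boat.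

What is open, then? Do the carbon-oxygen bond and the carbon-carbon bond change together or one after the other? Where on the path does the transition state lie? How high is the barrier?

We write two conventions in the corner of the board and leave them there: bond orders are Wiberg bond orders in the IAO basis, and energies are given in electronic energy at B3LYP-D3(BJ)/def2-SVP in the gas phase, unless something else is named, and a barrier is counted from the minimum at the reactant end of the path.

We start at the reactant end and keep our eyes on two distances, the gap between the two methylene ends and the bond from the oxygen to the stereocentre. The computed path shows that at 3% of the stretch of the path in which the bonds change the electronic energy at B3LYP-D3(BJ)/def2-SVP in the gas phase is 13.6 kcal/mol above the minimum at the reactant end of the path, with C8-C9 at 2.84 Å (bond order 0.03), O5-C3 at 1.51 Å (0.83).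

Next we look for the top. Where are those same two contacts when the energy reaches its maximum? In the calculation the transition state comes at 42% of the stretch of the path in which the bonds change, and at 42% of the stretch of the path in which the bonds change the electronic energy at B3LYP-D3(BJ)/def2-SVP in the gas phase is 25.8 kcal/mol above the minimum at the reactant end of the path, with C8-C9 at 2.49 Å (bond order 0.26), O5-C3 at 2.00 Å (0.37).

That brings us to the height itself. The climb comes out as a barrier in electronic energy above the minimum at the reactant end of the path at B3LYP-D3(BJ)/def2-SVP in the gas phase that comes to 25.8 kcal/mol. On the same geometries the second method gives a barrier in electronic energy above the minimum at the reactant end of the path at ωB97M-V/def2-TZVP//B3LYP-D3(BJ)/def2-SVP in the gas phase that comes to 33.1 kcal/mol.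

Now the question of sequence. As for the sequence, along the path O5-C3 changes before C8-C9. We can pin each one to a place: O5-C3 reaches half of its change at 36% of the stretch of the path in which the bonds change, while C8-C9 reaches half of its change at 60% of that stretch.

What remains is the product end, where we ask what is left of the old ether link and how close the two former methylene ends have come. There at 99% of the stretch of the path in which the bonds change the electronic energy at B3LYP-D3(BJ)/def2-SVP in the gas phase is 2.0 kcal/mol below the minimum at the reactant end of the path, with C8-C9 at 1.70 Å (bond order 0.90), O5-C3 at 2.45 Å (0.03).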